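Each partner carries a methyl ester group directly on the carbon that reacts, as the drawing of the reaction shows: `COC(=O)[C:2]#[N+:6][S-:7].COC(=O)[C:5](C1CC1)=[O:1]>>COC(=O)[C:2]1=[N:6][S:7][O:1][C@@:5]1(C(=O)OC)C1CC1`. As drawn, from left to right, this step is a 1,3-dipolar cycloaddition of a nitrile sulfide to a carbonyl group. This way round is one of two ways in which these two partners could add; calculation alone does not settle which way such partners take in an experiment.

The nitrile sulfide is an open chain of three atoms beyond its ester group: C2 is triple-bonded to N6, and N6 is singly bonded to S7, the end of the chain. N6 bears the formal plus charge and S7 the formal minus charge. C2 has the ester carbon as its other neighbour and carries no hydrogen. The other partner is a keto ester: C5 is double-bonded to O1, and its two remaining substituents are a methyl ester group and a cyclopropyl group, so C5 carries no hydrogen either.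

Two bonds form. C2-C5 joins the carbon end of the nitrile sulfide to the carbonyl carbon, and S7-O1 joins the sulfur end to the carbonyl oxygen. C2-N6 drops from a triple to a double bond, and C5-O1 drops to a single bond. The product is drawn with no formal charges. It contains a five-membered ring in which S7 stands between N6 and O1. C5 now bears four different groups, namely O1, C2, the ester carbon and the cyclopropyl group, and the product is drawn with one defined configuration at that centre.

The geometries are those optimised in the gas phase, and a solvent model enters by single-point energies on them; all barriers rest on electronic energies from B3LYP-D3(BJ)/def2-SVP; barriers are heights above the separated molecules. For this step the calculation gives a barrier of 10.3 kcal/mol in the gas phase and of 12.0 kcal/mol in a conductor-like polarizable continuum model of toluene: the change of medium shifts the barrier by +1.7 kcal/mol. Looking at all 52 counted steps of this class, a median shift of +1.9 kcal/mol is found, and a span of +1.2 kcal/mol to +2.7 kcal/mol for eight of ten; this step is not one of the counted; it lies within that span; such counts kept out most steps for which a remark of their own is given, as one is above. As for a further step of this class, add 1.9 kcal/mol to the value in the gas phase, and the result estimates that step's barrier in the conductor-like model of toluene; the margin that goes with the estimate is 0.8 kcal/mol (so far does the span reach from its median); the margin is on the shift alone, not on how true the continuum model is. This step's barrier by the rule is 10.3 kcal/mol plus 1.9 kcal/mol, which is 12.2 kcal/mol, while the conductor-like model of toluene gives 12.0 kcal/mol; the two lie 0.2 kcal/mol apart, inside the margin; with nothing added the gap would be 1.7 kcal/mol.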